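`c1cc(-c2ccoc2)[n:1][c:5]([N:7]=[N+:4]=[N-:6])c1>>c1cc(-c2ccoc2)[n:1]2[n:6][n:4][n:7][c:5]2c1`

`O=[N+]([O-])c1cccc(-c2ccc[c:5]([N:7]=[N+:4]=[N-:6])[n:1]2)c1>>O=[N+]([O-])c1cccc(-c2ccc[c:5]3[n:7][n:4][n:6][n:1]23)c1`

Read from left to right, both reactions drawn here are of one class: each is an azide-tetrazole ring closure.

The single change between the two structures is one group. The 3-furyl member carries a furan ring, joined through a ring carbon that is two bonds away from the ring oxygen. The 3-nitrophenyl member carries a benzene ring in that same place, with a nitro group two ring bonds from the point of attachment. The rest of each molecule is a six-membered pyridine ring with N1 as its ring nitrogen. C5, a ring carbon bonded to N1, bears an azide: a chain of three nitrogens running N7, N4, N6, with N7 on C5. The changed group stands on the other ring carbon bonded to N1. That carbon has no label and is next to N1, the atom that takes the new bond; the group's own atoms are further off. In both reactions the end nitrogen of the azide, N6, bonds to the ring nitrogen: N1-N6 forms, and no bond breaks as drawn. C5-N7 gains double-bond character. Each product has a new five-membered ring of N1, N6, N4, N7 and C5, four nitrogens and one carbon, a tetrazole that shares N1 and C5 with the six-membered ring. The furan ring or the nitrophenyl ring stays on its carbon next to N1.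

Either member's barrier starts from the reactant at its lowest located minimum; no structure is optimised anew for either level: the geometries are those of B3LYP-D3(BJ)/def2-SVP; a gap is called only where it is larger than 1.0 kcal/mol; the kind of energy and the medium stay the same throughout: electronic energy, in the gas phase. The 3-furyl member comes to a barrier of 20.7 kcal/mol at B3LYP/def2-SVP, the 3-nitrophenyl member to one of 22.5 kcal/mol; between the two lies a gap of 1.8 kcal/mol, the 3-furyl member being the lower. For the 3-furyl member the barrier at B3LYP-D3(BJ)/def2-SVP is 19.6 kcal/mol, for the 3-nitrophenyl member it is 21.4 kcal/mol: the two lie 1.8 kcal/mol apart, and the 3-furyl member has the lower barrier. Set against B3LYP/def2-SVP, B3LYP-D3(BJ)/def2-SVP moves the 3-furyl member's barrier by -1.1 kcal/mol and the 3-nitrophenyl member's by -1.1 kcal/mol: taken as the 3-nitrophenyl member's barrier less the 3-furyl member's, the gap is +1.8 kcal/mol before the change and after, no move to the tenth. Across 424 counted pairs of 368 reactions in this class, barriers move by 0.6 kcal/mol in the median, gaps by 0.1 kcal/mol, each taken without its sign; in eight of ten pairs the gap moves by 0.1 kcal/mol at most; among the 86 pairs with a called gap at B3LYP/def2-SVP the order is the same at B3LYP-D3(BJ)/def2-SVP for 79, the other way round for none and too close to call for 7; this pair is among those counted. Should a further pair of this class come up, what the gap is at B3LYP/def2-SVP serves as the estimate at B3LYP-D3(BJ)/def2-SVP, and 0.1 kcal/mol is what eight of ten keep within; a barrier by itself moves by 0.6 kcal/mol in the median, at least twice as far as a gap (0.1 kcal/mol); the 0.1 kcal/mol comes from the spread of the gaps' moves and holds nothing of the error of either level. Worked on this pair: a move of 0.0 kcal/mol, within the 0.1 kcal/mol that eight of ten keep; the pair's order holds: the 3-furyl member has the lower barrier at B3LYP/def2-SVP and at B3LYP-D3(BJ)/def2-SVP.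

How often such an estimate holds was counted on some computed cases of the class; for further cases it may hold less often.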